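A: Start from the drawings. The hydrogen member is `C/[CH:5]=[C:9](O)\[CH:7]=[CH:1]/N`, the methyl member is `C[C:7](=[CH:1]/N)/[C:9](O)=[CH:5]\C`. Each is a chain of four reacting carbons. C1 carries the amino group, C5 a methyl group, C9 the hydroxyl group.

B: And the ring?

A: C1-C5 forms and closes a ring of four atoms, giving `C[CH:5]1[C:9](O)=[CH:7][CH:1]1N` and `C[C:7]1=[C:9](O)[CH:5](C)[CH:1]1N`. C9-C5 drops to a single bond, C7-C1 drops to a single bond, and C9-C7 rises to a double bond.

B: Where does the varied group sit relative to the new bond?

A: On C7. That atom is next to C1 and takes no part in the new bond itself.

B: What would one expect from the structures alone?

A: The forecaster reasoned that two substituted inner positions would make the extended shape of the methyl member uncomfortable. It reasoned that this reactant would start nearer the folded shape that ring closure needs and would pay a smaller penalty on the way up. The forecaster thought that the hydrogen member could lie extended at low cost and would then have to fold. The forecaster also held that an alkyl group on the developing double bond should stabilize mildly. Both effects were expected to point toward an easier closure for the methyl member.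

B: Then the energies. By what convention?

A: For what comes next, the level is ωB97M-V/def2-TZVP//B3LYP-D3(BJ)/def2-SVP in the gas phase and the energies are given in electronic energy, unless something else is named; a barrier is counted from the minimum at the reactant end of the path. The calculation gives the effect of the change directly: the barrier in electronic energy above the minimum at the reactant end of the path at ωB97M-V/def2-TZVP//B3LYP-D3(BJ)/def2-SVP in the gas phase of the methyl member lies 1.7 kcal/mol below that of the hydrogen member.

B: And the direction that was guessed?

A: On the direction, the blind forecast that the methyl member would have the lower barrier holds: the barrier in electronic energy above the minimum at the reactant end of the path at ωB97M-V/def2-TZVP//B3LYP-D3(BJ)/def2-SVP in the gas phase for the hydrogen member, 53.8 kcal/mol, is higher than that for the methyl member, 52.1 kcal/mol.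

B: And the size?

A: On the size, the blind forecast of 2.0 kcal/mol for the gap by which the methyl member would lie below the other, both barriers taken in electronic energy above the minimum at the reactant end of the path at ωB97M-V/def2-TZVP//B3LYP-D3(BJ)/def2-SVP in the gas phase, came out 0.3 kcal/mol too large, which counts as a hit.

B: Now the two transition states. What sits on the ends that join?

A: A word on definitions: bond orders are Wiberg bond orders in the IAO basis and charges are IAO charges, at B3LYP-D3(BJ)/def2-SVP. According to the calculation, the two members are about the same in the charge on C5 and the charge on C1, all at the transition state.

B: Where along the path do they lie?

A: The calculation finds that the transition state is central in both members.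

B: And where does each step end?

A: At the product end the calculation finds that the reaction energy in electronic energy between the minima at the two ends of the path at ωB97M-V/def2-TZVP//B3LYP-D3(BJ)/def2-SVP in the gas phase for the hydrogen member, 10.5 kcal/mol, is higher than that for the methyl member, 7.5 kcal/mol.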